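We begin at the reactant end of the path, where every bond still stands as drawn, and we write the whole step on the board: `O=C1CC[N+:6](=[CH2:7])[N-:4]1.C[C:5](CC(F)(F)F)=[O:3]>>C[C@:5]1(CC(F)(F)F)[CH2:7][N:6]2CCC(=O)[N:4]2[O:3]1`. Take the left-hand molecule. It is a five-membered ring that holds two adjacent nitrogens, two methylene groups and a carbonyl group. The ring nitrogen N6 carries the formal positive charge and a double bond to the exocyclic methylene carbon C7. Its neighbour N4 carries the formal negative charge and is bonded to the ring carbonyl carbon. The second molecule is a ketone: its carbonyl carbon C5 bears a methyl group and a methylene group that leads on to a trifluoromethyl group, and O3 is its oxygen.

Now we read the right-hand side. C7 is bonded to C5 and N4 is bonded to O3, so two bonds form, C7-C5 and N4-O3. C7-N6 drops to a single bond, and C5-O3 drops to a single bond. The product as drawn holds two five-membered rings that share a nitrogen-nitrogen bond. As drawn, from left to right, this step is a 1,3-dipolar cycloaddition of an azomethine imine to a carbonyl group. This way round is one of two ways in which these two partners could add; calculation alone does not settle which way such partners take in an experiment.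

Three matters stay open on the board: where the transition state lies, how high it stands, and how the two new bonds divide the work between them. We agree on our terms for the walk. The level is B3LYP-D3(BJ)/def2-SVP in the gas phase, the energies are given in electronic energy and a barrier is counted from the complex of the two partners, unless something else is named. By bond order is meant the Wiberg bond order in the IAO basis, by charge the IAO charge.

We set off from the reactant end and keep our eyes on two pairs of atoms, C7 with C5 and N4 with O3. 26% into the stretch of the path in which the bonds change, the electronic energy at B3LYP-D3(BJ)/def2-SVP in the gas phase stands at 22.1 kcal/mol above the complex of the two partners; C7-C5 is 2.25 Å long (bond order 0.20), N4-O3 is 2.34 Å long (0.09).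

Where does the transition state lie? The transition state comes at 56% of the stretch of the path in which the bonds change. This path has the endo shape: the methyl group on C5, the partner's reacting carbonyl carbon, points to the side of the dipole's middle atom, N6.

How high does it stand? The calculation gives a barrier of 31.2 kcal/mol at B3LYP-D3(BJ)/def2-SVP in the gas phase, in electronic energy, above the complex of the two partners. Beside it we write a barrier of 32.1 kcal/mol at ωB97M-V/def2-TZVP//B3LYP-D3(BJ)/def2-SVP in the gas phase, in electronic energy, above the complex of the two partners.

How far have the bond changes come there? Judged by how far the bond changes have come at the transition state, 54% on average (under 40% early, over 60% late), the transition state is central; the per cent of the stretch says where it lies on the way, which is another measure. Which of the two new bonds has come further at that point? At the transition state, C7-C5 is further along than N4-O3. Do the bonds change together or one after the other? Along the path C7-C5 changes before N4-O3. We mark both places on the board: C7-C5 reaches half of its change at 44% of the stretch of the path in which the bonds change, and N4-O3 reaches half of its change at 67% of that stretch. The path runs in one stage.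

We look at C7-C5 and N4-O3 once more, beyond the transition state. 99% into the stretch of the path in which the bonds change, the electronic energy at B3LYP-D3(BJ)/def2-SVP in the gas phase stands at 28.6 kcal/mol above the complex of the two partners; C7-C5 is 1.59 Å long (bond order 0.92), N4-O3 is 1.61 Å long (0.76).

The path goes on beyond the point at 99% of that stretch: the energy there is still 2.4 kcal/mol above the minimum at the product end of the path. In the calculation the step carries a 26.2 kcal/mol reaction energy at B3LYP-D3(BJ)/def2-SVP in the gas phase, in electronic energy, between the minima at the two ends of the path. B3LYP-D3(BJ)/def2-SVP puts this step's reaction energy too high: on the same geometries ωB97M-V/def2-TZVP gives +18.4 kcal/mol.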